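The drawn structures set the problem: `[c:8]1(n(-c2ccccc2)c(CC)c2[C@](CC(c12)(C)C)(C(=O)N)C)[CH2:4]C.C1(=O)[N:9]([O:6])C(c2ccccc12)=O>>c1cccc(-n2c(CC)c3[C@@](CC(c3[c:8]2[CH:4]C)(C)C)(C)C(N)=O)c1.c12ccccc2C([N:9]([OH:6])C1=O)=O`. The substrate is built on a pyrrole ring with a phenyl group on its nitrogen. A five-membered carbocycle is fused to that ring, with two methyl groups on one carbon and a methyl group and a carboxamide group on another. C8 is a pyrrole carbon next to the ring nitrogen, and it bears an ethyl group whose methylene carbon is C4. The phthalimide oxyl has its radical oxygen O6 on the imide nitrogen N9. In the products, O6 carries the former H4 and C4 is the radical carbon, so the C4-H4 bond breaks and the H4-O6 bond forms. The reaction is a hydrogen atom transfer to the phthalimide N-oxyl radical.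

The forecaster was shown the drawings, the changing bonds, the method and what was asked, and no number. The forecaster reasoned that the radical at C4 would be delocalised into the pyrrole and stabilised by the ring nitrogen. It expected this carbon-hydrogen bond to be weaker than that of an ordinary alkylarene. The forecaster thought that the two carbonyl groups would make the oxyl oxygen strongly electrophilic and that the pyrrole would act as a good donor. It expected charge-transfer character at the saddle point, with partial cation on the substrate and partial anion on the oxyl. That polar help should lower the barrier relative to a simple alkylbenzene. Two things were expected to work against it. The forecaster assumed that some binding between the partners would be lost at the saddle point. It judged that the twisted phenyl group and the ring beside C8 would hinder approach slightly. The forecaster inferred one value for the barrier from these points. For the geometry, the forecaster assumed near-equal bond orders to H4 at the saddle point. It reasoned that the naturally shorter oxygen-hydrogen bond would then give the smaller of the two distances. It expected the carbon-hydrogen bond to be only moderately stretched.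

In what comes next, the zero is the complex of the two partners, with gas-phase electronic energy. Behind both energies and geometries stands OrbMol v2, which is a neural network potential. The potential imitates ωB97M-V/def2-TZVPD. A small network taught on like steps at the potential's target DFT level corrected the electronic energies.

The calculation assigns the step a 16.2 kcal/mol barrier; the blind guess of 9.0 kcal/mol for the barrier turned out 7.2 kcal/mol too low. One arrangement and conformer of the partners was followed, and a lower one is not ruled out.

Beside the transferring hydrogen, the computed geometries show C4-C8 of length 1.50 Å at the reactant end, C4-C8 measuring 1.45 Å in the transition structure and C4-C8 measuring 1.38 Å at the path's product end. On the imide side they show an N9-O6 distance of 1.25 Å in the path's first minimum, N9-O6 measuring 1.32 Å at the saddle point and N9-O6 measuring 1.36 Å at the path's end.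

For the new bond on O6, the optimised structures give H4-O6 measuring 0.98 Å at the product end of the path. Set against it stands H4-O6 measuring 1.36 Å in the transition state, and the guess of 1.22 Å for H4-O6 lay 0.14 Å too short.

The bond that breaks has C4-H4 at 1.09 Å at the path's start in the computed geometry. Beside it stands C4-H4 measuring 1.25 Å at the saddle point, and the forecast of 1.27 Å for C4-H4 was 0.02 Å too long. Zero-point energy is missing from the electronic energies, while a hydrogen moves in this step.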